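`CC[CH:7]=[N+:2]=[N-:8].CCO[C:3]#[CH:4]`

Two bonds have to be made, C7-C3 and N8-C4, in the reaction as drawn, `CC[CH:7]=[N+:2]=[N-:8].CCO[C:3]#[CH:4]>>CCO[C:3]1=[CH:4][N:8]=[N:2][C@H:7]1CC`. The step drawn here, read from left to right, is a 1,3-dipolar cycloaddition of a diazo compound to an alkyne. The diazo compound `CC[CH:7]=[N+:2]=[N-:8]` carries its diazo unit on C7, a carbon that bears one hydrogen and an ethyl group; C7 is doubly bonded to N2, which holds a formal positive charge, and N2 is doubly bonded to the terminal N8, which holds a formal negative charge. The alkyne `[CH:4]#[C:3]OCC` has C3 and C4 joined by a triple bond; C3 bears an ethoxy group through its oxygen, and C4 is a terminal carbon with one hydrogen. The new bond C7-C3 joins the ethyl-bearing carbon to the ethoxy-bearing carbon, and the new bond N8-C4 joins the terminal nitrogen to the terminal alkyne carbon. Between bonded atoms nothing comes apart: C7-N2 drops to a single bond, and C3-C4, triple in the alkyne, drops to a double bond. The product `CCO[C:3]1=[CH:4][N:8]=[N:2][C@H:7]1CC` is one neutral molecule with a five-membered ring, made up of C3, C4, N8, N2 and C7. C7 now bears four different substituents, hydrogen, ethyl, N2 and C3, and is drawn with one configuration. All energies are electronic energies in the gas phase; both levels are run on one set of geometries, from B3LYP-D3(BJ)/def2-SVP; by reaction energy is meant the difference between the separate, relaxed molecules of the two sides. This step's reaction energy is -63.6 kcal/mol at M06-2X/def2-TZVP and -68.9 kcal/mol at ωB97M-V/def2-TZVP, a shift of -5.3 kcal/mol. Within the class, over 479 counted steps, shifts run from -6.2 kcal/mol to -4.4 kcal/mol in eight cases of ten, with a median of -5.3 kcal/mol; among those counted, this step lies inside that span. With a further step of this class in hand, the class's rule gives that step's reaction energy at ωB97M-V/def2-TZVP as the one at M06-2X/def2-TZVP less 5.3 kcal/mol; 0.9 kcal/mol is the margin, that span's farthest reach from its median; such a margin covers the move from one level to the other and says nothing of the error left at the second. On this step -63.6 kcal/mol less 5.3 kcal/mol gives -68.9 kcal/mol, which is the value computed at ωB97M-V/def2-TZVP to the tenth.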